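Start with what sits where. In `C[SiH:5](C)[O:3]/[CH:8]=[CH:6]\[CH:7]=[N:4]\C1CC1` the silicon Si5 carries two methyl groups and one hydrogen, and its fourth bond goes to O3. O3 is attached to C8, the end of a chain of three carbons, each with one hydrogen: C8 is double-bonded to C6, C6 is single-bonded to C7, and C7 is double-bonded to N4. N4, at the other end of the chain, carries a cyclopropyl group, a three-membered carbon ring, and has neither silicon nor hydrogen on it. The other side of the arrow is `C[SiH:5](C)[N:4](C1CC1)/[CH:7]=[CH:6]\[CH:8]=[O:3]`.

The step drawn here, read from left to right, is a 1,5-shift of a silyl group from oxygen to nitrogen.

Note to self on the drawing: O3 and C7 stand on the same side of the C8-C6 double bond, and the cyclopropyl group and C6 stand on opposite sides of the C7-N4 double bond. Neither molecule has a formal charge. Six atoms change their bonding: Si5, O3, C8, C6, C7 and N4. One bond forms and one breaks: N4-Si5 forms and O3-Si5 breaks. The other four bonds change order along the chain. C7-C6 rises to a double bond, and C8-O3 rises to a double bond. N4-C7 drops to a single bond, and C6-C8 drops to a single bond. The two methyl groups, the hydrogen on Si5 and the cyclopropyl ring stay out of the list of changing bonds.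

New in the product: N4 bears Si5, the cyclopropyl group and C7, and O3 is the oxygen of an aldehyde group at C8, with C7-C6 as the double bond of the chain.

Counted from the reactant at its lowest located minimum; in this class one molecule passes through the saddle point; all at B3LYP-D3(BJ)/def2-SVP in the gas phase, the geometries and harmonic frequencies too. The energy that vibrations keep at absolute zero, the zero-point energy, differs between starting point and saddle point: that difference is added. The barrier goes from 6.0 kcal/mol in electronic energy to 7.0 kcal/mol with zero-point energy: by +1.0 kcal/mol. In the 46 reactions counted for this class the median correction is +0.5 kcal/mol, four in five from +0.3 kcal/mol to +0.9 kcal/mol. Adding 0.5 kcal/mol to the electronic barrier of each of these reactions gave the one with zero-point energy to within 0.4 kcal/mol in at least four cases in five: the margin to keep. Here: 6.5 kcal/mol by the sum, 7.0 kcal/mol by the calculation: 0.5 kcal/mol apart, outside the margin.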